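Student: In this cycloaddition, where on the path does the top of the hill lie, and do the two new bonds close as a pair or one after the other?

Let us begin at the reactant end, where nothing has changed yet and all we have are the two drawn molecules. One is `COC(=O)C[N+:6](=[CH2:1])[O-:3]`. Its reacting part is a chain of three atoms: the methylene carbon C1, doubly bonded to N6, which carries a formal positive charge, and O3 on that same nitrogen with a formal negative charge. N6 also holds the methylene group that leads to the methyl ester. The other molecule is `CC/[CH:2]=[CH:9]/C=O`. Here C2 bears the ethyl group, C9 bears the aldehyde group, and a double bond joins C2 to C9.

Now read the product, `CC[C@H:2]1[CH2:1][N:6](CC(=O)OC)[O:3][C@@H:9]1C=O`. It contains a ring of five atoms: C1, C2, C9, O3 and N6. Two bonds are new. C1-C2 forms, and O3-C9 forms. Within the two partners, C1-N6 drops to a single bond and C2-C9 drops to a single bond. At the transition state the reacting atoms form a ring of five atoms, and the calculation has the endo arrangement with the enal s-cis.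

So your question splits into three. Where do the atoms stand at the start of the stretch in which the bonds change? How high is the top, and where does it come? Which of C1-C2 and O3-C9 moves when?

Two conventions are needed for this. For energies, barriers are counted from the complex of the two partners; unless something else is named they are given in electronic energy, in the gas phase, at B3LYP-D3(BJ)/def2-SVP. For the bonds, the bond orders are of Wiberg's kind, in the IAO basis.

Look at the two gaps that have to close, the one from C1 to C2 and the one from O3 to C9. In the calculation, at 2% of the stretch of the path in which the bonds change the electronic energy at B3LYP-D3(BJ)/def2-SVP in the gas phase is 2.6 kcal/mol above the complex of the two partners, with C1-C2 at 2.61 Å (bond order 0.09), O3-C9 at 2.63 Å (0.05).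

Next, the top of the hill. As for its place, the transition state comes at 39% of the stretch of the path in which the bonds change. The computed path passes there over a barrier in electronic energy above the complex of the two partners at B3LYP-D3(BJ)/def2-SVP in the gas phase that comes to 9.3 kcal/mol. A single-point energy on the same geometries yields a barrier in electronic energy above the complex of the two partners at ωB97M-V/def2-TZVP//B3LYP-D3(BJ)/def2-SVP in the gas phase that comes to 13.5 kcal/mol.

Then the matter of sequence, which the drawn structures leave open. Followed by their bond orders, along the path C1-C2 changes before O3-C9. To put places on that, C1-C2 reaches half of its change at 40% of the stretch of the path in which the bonds change, and O3-C9 reaches half of its change at 70% of that stretch.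

What remains is the product end. Look again at the same two contacts, now as ring bonds, and at the energy: at 100% of the stretch of the path in which the bonds change the electronic energy at B3LYP-D3(BJ)/def2-SVP in the gas phase is 11.0 kcal/mol below the complex of the two partners, with C1-C2 at 1.56 Å (bond order 0.96), O3-C9 at 1.51 Å (0.87).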